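I start at the reactant end, where every bond is as drawn. The reaction is `C/[CH:3]=[N+:8](/C)[O-:4].O=C(C(F)(F)F)[C:6]1=[CH:1]CCC1>>C[C@H:3]1[N:8](C)[O:4][C@H:1]2CCC[C@@:6]12C(=O)C(F)(F)F`. The step drawn here, read from left to right, is a 1,3-dipolar cycloaddition of a nitrone to an alkene. The group on the reacting carbon of the ring sits under the dipole's middle atom, and the ring that holds the reacting double bond points away from that atom.

I read the left side now. In the nitrone, C3 carries a methyl group and a hydrogen and is double-bonded to N8. N8 carries a second methyl group and O4. N8 has the formal positive charge and O4 the formal negative charge. In the alkene, C6 and C1 are the two carbons of the double bond, and both belong to a ring of five carbons. C1 carries one hydrogen. C6 carries a carbonyl group, and the far side of that carbonyl carries a trifluoromethyl group.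

Now the right side. C3 is joined to C6, and O4 is joined to C1. I walk the new ring: C3, N8, O4, C1, C6. That makes five atoms, and this ring shares C6-C1 with the carbon ring. Two bonds form: C3-C6 and O4-C1. C3-N8 drops to a single bond. C6-C1 drops to a single bond. I commit to that list.

Next I fix my terms. What follows is electronic energy at B3LYP-D3(BJ)/def2-SVP in the gas phase, with each barrier counted from the complex of the two partners, wherever nothing else is named. The bond orders are of Wiberg's kind, in the IAO basis and the charges are IAO charges.

I follow the two pairs that must join, C3 with C6 and O4 with C1. 3% of the way along the stretch of the path in which the bonds change, the electronic energy at B3LYP-D3(BJ)/def2-SVP in the gas phase lies 2.9 kcal/mol above the complex of the two partners; C3-C6 measures 2.98 Å (bond order 0.03), O4-C1 measures 2.31 Å (0.13).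

Where does the transition state lie? 46% of the stretch of the path in which the bonds change lies before the transition state. For this saddle point the calculation finds a barrier of 11.7 kcal/mol at B3LYP-D3(BJ)/def2-SVP in the gas phase, in electronic energy, above the complex of the two partners. The second level gives a barrier of 12.2 kcal/mol at ωB97M-V/def2-TZVP//B3LYP-D3(BJ)/def2-SVP in the gas phase, in electronic energy, above the complex of the two partners. At the transition state the reacting atoms form a ring of five atoms. Its shape is s-cis: the non-reacting carbonyl group on C6 has its oxygen on the same side of its bond to C6 as the double bond C6-C1.

How far have the two forming bonds come at that saddle point? At the transition state the two forming bonds stand, on average, at 42% of their change in bond order; under 40% counts as early and over 60% as late, so it is central; the per cent of the stretch measures something else, the place on the way.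

Do the two new bonds change together or one after the other? Along the path C3-C6 lags behind O4-C1. At what place is each of them half changed? O4-C1 is half changed at 39% of the stretch of the path in which the bonds change, and C3-C6 is half changed at 69% of that stretch. The path runs in one stage.

Now I return to C3-C6 and O4-C1. 74% of the way along the stretch of the path in which the bonds change, the electronic energy at B3LYP-D3(BJ)/def2-SVP in the gas phase lies 6.2 kcal/mol above the complex of the two partners; C3-C6 measures 2.12 Å (bond order 0.52), O4-C1 measures 1.51 Å (0.84). The path goes on beyond the point at 74% of that stretch: the energy there is still 19.5 kcal/mol above the minimum at the product end of the path. Overall the step has a reaction energy of -13.3 kcal/mol at B3LYP-D3(BJ)/def2-SVP in the gas phase, in electronic energy, between the minima at the two ends of the path.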